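Two molecules meet in this step: a vinyl boronate carrying two methoxy groups on boron, and peracetic acid with its hydroperoxy end.

`COB(OC)[CH:3]=[CH2:1].C[C:7](=[O:2])[O:8][OH:5]>>COB(OC)[C@@H:3]1[CH2:1][O:5]1.C[C:7]([OH:2])=[O:8]`

As drawn, the products are a three-membered epoxide ring still bonded to boron, and acetic acid. C1-O5 forms, C3-O5 forms and H5-O2 forms; O5-H5 breaks and O5-O8 breaks. In the computed path, at either end of the path the molecules lie side by side in one complex.

Bond by bond, the Wiberg order (IAO basis, at B3LYP-D3(BJ)/def2-SVP) at the reactant end of the path, then at the transition state, then at the product end: C1-O5 0.00, 0.33, 0.94; C3-O5 0.00, 0.32, 0.90; H5-O2 0.07, 0.16, 0.72; O5-H5 0.78, 0.69, 0.13; O5-O8 0.98, 0.50, 0.00; O8-C7 1.09, 1.34, 1.70; C1-C3 1.93, 1.50, 0.99; C7-O2 1.74, 1.56, 1.18.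

O5-O8 is the peroxide link of the peracid, joining the oxygen that ends up in the epoxide to the oxygen that stays on the acetyl carbon; O5-H5 is the bond from that same transferred oxygen to its hydrogen. For these bonds the calculation finds that of the bonds that form or break, O5-O8, which breaks, has come furthest at the transition state, 49% of its change in bond order, and O5-H5, which breaks, least, 13%.

The IAO charges on the named atoms, at B3LYP-D3(BJ)/def2-SVP, in e, again at the reactant end of the path, the transition state and the product end: C1 -0.23, -0.15, -0.05; C3 -0.29, -0.17, -0.08; O5 -0.33, -0.35, -0.38; H5 0.35, 0.35, 0.35; O8 -0.16, -0.35, -0.47; C7 0.52, 0.52, 0.54; O2 -0.44, -0.52, -0.47.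

O8 is the peracid oxygen sitting between the acetyl carbon C7 and the peroxide oxygen, and it is drawn as the carbonyl oxygen of the acetic acid product. By the computed charges, among the named atoms O8 has become more negative by 0.19 e on the way to the transition state, more than any other.

C3 is the alkene carbon that carries the boron with its two methoxy groups, next to the methylene end of the vinyl group. In the same set of charges, on the way to the transition state C3 has become more positive by 0.12 e: the largest such shift among the named atoms.

About half of the shift in charge on the named atoms is done by the transition state.

Reactant end of the path, transition state, product end: in that order, the sum of the Wiberg orders of the changing bonds that end at one atom: O8 (O5-O8 and O8-C7): 2.07, 1.84, 1.70, the transition state's neither the lowest nor the highest of the three by as much as 0.10; C3 (C3-O5 and C1-C3): 1.93, 1.82, 1.89, the transition state's neither the lowest nor the highest of the three by as much as 0.10.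

For the oxygen transfer from the peracid to the vinyl group, the computed climb comes out as a 23.8 kcal/mol barrier in electronic energy above the separated molecules at ωB97M-V/def2-TZVP//B3LYP-D3(BJ)/def2-SVP in the gas phase.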